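How high is the barrier for this ring to lose carbon dioxide, when several different numbers can be quoted for it?

Look first at which groups sit on the reacting atoms in `CCC[C:6]1=[CH:9][C@@H:3](C)[O:1][C:5](=O)[CH2:8]1>>CCC[C:6](/[CH:9]=[CH:3]\C)=[CH2:8].O=[C:5]=[O:1]`. A propyl group sits on C6, and C6 carries the ring double bond to C9. C3 bears a methyl group and the ring oxygen O1. C5 is a carbonyl carbon, joined to O1 and to the methylene carbon C8. C8-C5 and C3-O1 break, C8-C6, C9-C3 and O1-C5 each rise to a double bond, and C6-C9 drops to a single bond.

As drawn, from left to right, this step is a retro-hetero-Diels-Alder loss of carbon dioxide from a 3,6-dihydro-2-pyranone to a diene.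

From these structures one would expect a concerted step in which both breaking bonds stretch ahead of the new pi bonds. The forecaster reasoned that the propyl and methyl groups would stabilise the diene and lower the barrier with it. It thought that the methyl group on C3 would weaken the C3-O1 bond. The forecaster argued that the new carbonyl pi bond at C5 would assist the C8-C5 cleavage. It still expected the stretching of two sigma bonds to keep the step slow. The forecaster reasoned that two sigma bonds would give way to two pi bonds, so the products should sit above the reactant in electronic energy.

For every number below, the level is ωB97M-V/def2-TZVP//B3LYP-D3(BJ)/def2-SVP in the gas phase and the energies are given in electronic energy, unless something else is named; a barrier is counted from the reactant at its lowest located minimum.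

The saddle point stands at a barrier of 47.0 kcal/mol in electronic energy above the reactant at its lowest located minimum at ωB97M-V/def2-TZVP//B3LYP-D3(BJ)/def2-SVP in the gas phase. The blind forecast of 45.0 kcal/mol for the barrier in electronic energy above the reactant at its lowest located minimum at ωB97M-V/def2-TZVP//B3LYP-D3(BJ)/def2-SVP in the gas phase came out 2.0 kcal/mol too low, which counts as a hit.

Now go through the kinds of energy one at a time. Zero-point energy is the vibrational energy that a molecule keeps even in its lowest vibrational state. The first correction gives a barrier of 44.6 kcal/mol in electronic energy with zero-point energy above the reactant at its lowest located minimum at ωB97M-V/def2-TZVP//B3LYP-D3(BJ)/def2-SVP in the gas phase. The thermal terms bring a barrier of 44.8 kcal/mol in enthalpy above the reactant at its lowest located minimum at ωB97M-V/def2-TZVP//B3LYP-D3(BJ)/def2-SVP in the gas phase. Next in the series comes a barrier of 44.8 kcal/mol in free energy (harmonic, 1 atm) above the reactant at its lowest located minimum at ωB97M-V/def2-TZVP//B3LYP-D3(BJ)/def2-SVP in the gas phase. A different treatment of the low modes gives a barrier of 44.5 kcal/mol in free energy (low modes after Grimme, 1 atm) above the reactant at its lowest located minimum at ωB97M-V/def2-TZVP//B3LYP-D3(BJ)/def2-SVP in the gas phase. Changing the standard state leaves us with a barrier of 44.8 kcal/mol in free energy (harmonic, 1 M) above the reactant at its lowest located minimum at ωB97M-V/def2-TZVP//B3LYP-D3(BJ)/def2-SVP in the gas phase and a barrier of 44.5 kcal/mol in free energy (low modes after Grimme, 1 M) above the reactant at its lowest located minimum at ωB97M-V/def2-TZVP//B3LYP-D3(BJ)/def2-SVP in the gas phase.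

A second choice is where the count begins. The path has a minimum of its own at the reactant end. From that end the calculation gives a barrier of 46.4 kcal/mol in electronic energy above the minimum at the reactant end of the path at ωB97M-V/def2-TZVP//B3LYP-D3(BJ)/def2-SVP in the gas phase.

The last question is where the step leads. The two ends of the path lie apart by a reaction energy of 3.4 kcal/mol in electronic energy between the minima at the two ends of the path at ωB97M-V/def2-TZVP//B3LYP-D3(BJ)/def2-SVP in the gas phase. The same two minima also carry a reaction energy of 2.2 kcal/mol in electronic energy between the minima at the two ends of the path at B3LYP-D3(BJ)/def2-SVP in the gas phase. The final figure is a reaction energy of 8.6 kcal/mol in electronic energy between the separate, relaxed molecules of the two sides at ωB97M-V/def2-TZVP//B3LYP-D3(BJ)/def2-SVP in the gas phase. The blind forecast of 6.0 kcal/mol for the reaction energy in electronic energy between the separate, relaxed molecules of the two sides at ωB97M-V/def2-TZVP//B3LYP-D3(BJ)/def2-SVP in the gas phase came out 2.6 kcal/mol too low.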